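Let us start with what is drawn. One molecule, `[CH2:1]=[O+:4][O-:7]`, is a chain of three atoms: the methylene carbon C1, the central oxygen O4 with a formal positive charge, and the terminal oxygen O7 with a formal negative charge. The other, `[CH2:9]=[C:3](Br)C=O`, is an alkene in which C3 carries both the bromine and the formyl group, while C9 is a plain methylene end. C1-C3 forms and O7-C9 forms, and the product `O=C[C:3]1(Br)[CH2:1][O:4][O:7][CH2:9]1` is a five-membered ring that holds an oxygen-oxygen link, with C3 now bonded to four non-hydrogen neighbours.

How high is the climb? The forecaster reasoned that a three-atom partner of this kind adds to alkenes with ease, since it is high in energy. It expected two things to push the barrier upward: C1 joins the carbon next to the formyl group and not the remote one (mistakenly counted as a drawback, since this orientation pairs the nucleophilic end O7 with the electrophilic carbon C9), and C3 is the more substituted end. The bromine should matter hardly at all, in the forecaster's view. For the reaction energy, the forecaster argued that two pi bonds become two sigma bonds in a relaxed ring, which should release much energy, and that the lost conjugation of alkene and aldehyde would take a bit back.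

Now we need a convention: what follows is electronic energy at ωB97M-V/def2-TZVP on geometries from B3LYP-D3(BJ)/def2-SVP in the gas phase wherever nothing else is named, with each barrier counted from the separated molecules. For the saddle point, which is endo and has the formyl group s-cis to the alkene's reacting double bond, we write on the board a barrier in electronic energy above the separated molecules at ωB97M-V/def2-TZVP//B3LYP-D3(BJ)/def2-SVP in the gas phase that comes to -5.2 kcal/mol. On the height of the climb, the blind forecast of 6.0 kcal/mol for the barrier in electronic energy above the separated molecules at ωB97M-V/def2-TZVP//B3LYP-D3(BJ)/def2-SVP in the gas phase was 11.2 kcal/mol too high. The blind forecast of -52.0 kcal/mol for the reaction energy in electronic energy between the separate, relaxed molecules of the two sides at ωB97M-V/def2-TZVP//B3LYP-D3(BJ)/def2-SVP in the gas phase was 15.2 kcal/mol too high.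

Next we walk through the kinds of energy. With the vibrational ground level included, going from electronic energy to electronic energy with zero-point energy at B3LYP-D3(BJ)/def2-SVP in the gas phase raises the barrier, counted from the separated molecules, by 1.4 kcal/mol. One step on, going from electronic energy to enthalpy at B3LYP-D3(BJ)/def2-SVP in the gas phase moves the barrier, counted from the separated molecules, by 1.0 kcal/mol, which counts as about the same. The free energy of activation is the difference in free energy between the saddle point and the starting molecules, thermal and entropic terms included. Here going from electronic energy to free energy (harmonic, 1 atm) at B3LYP-D3(BJ)/def2-SVP in the gas phase raises the barrier, counted from the separated molecules, by 13.3 kcal/mol. After the change of standard state the board shows a barrier in free energy (harmonic, 1 M) above the separated molecules at ωB97M-V/def2-TZVP//B3LYP-D3(BJ)/def2-SVP in the gas phase that comes to 6.2 kcal/mol. With the low modes treated differently we have a barrier in free energy (low modes after Grimme, 1 M) above the separated molecules at ωB97M-V/def2-TZVP//B3LYP-D3(BJ)/def2-SVP in the gas phase that comes to 6.5 kcal/mol.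

Then the levels: on the geometries optimised at B3LYP-D3(BJ)/def2-SVP, the saddle point's and those of the minima on both sides, the barrier in electronic energy above the separated molecules in the gas phase comes to -8.9 kcal/mol at B3LYP-D3(BJ)/def2-SVP, -5.7 kcal/mol at PBE0-D3(BJ)/def2-TZVP, -3.3 kcal/mol at ωB97X-D/def2-TZVP and -5.2 kcal/mol at ωB97M-V/def2-TZVP. The media come at the end: going from the gas phase to the SMD (solvation model based on density) continuum model of toluene at B3LYP-D3(BJ)/def2-SVP, in electronic energy, raises the barrier, counted from the separated molecules, by 1.3 kcal/mol, and going from the gas phase to the SMD (solvation model based on density) continuum model of acetonitrile at B3LYP-D3(BJ)/def2-SVP, in electronic energy, raises the barrier, counted from the separated molecules, by 3.3 kcal/mol.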